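`C/N=[C:5](/N)[C:6](=[O:7])[CH:1]=O`

Take the reactant as drawn and walk along its backbone. C5 carries two nitrogens: one through a double bond, and that nitrogen bears a methyl group, the other an amino group through a single bond. Next to C5 sits C6, a carbonyl carbon whose oxygen is O7. Next to C6 sits C1, an aldehyde carbon with its one hydrogen and its own oxygen. So you have three carbons in a row, C5, C6 and C1, and the middle one is bonded to both of the others. Two carbonyl groups stand on adjacent carbons, and the carbon with the two nitrogens is attached to one of them. Here is the step as drawn: `C/N=[C:5](/N)[C:6](=[O:7])[CH:1]=O>>[O+:7]#[C-:6].C/N=[C:5](/N)[CH:1]=O`.

What has to happen? Compare the two sides atom by atom. On the right, C6 and O7 stand alone as carbon monoxide, drawn with a triple bond and a formal charge on each atom. The rest is one molecule in which C5 is bonded straight to C1. So C5-C1 forms, while C6-C5 and C6-C1 both break: one new bond, two lost. The middle carbon leaves the chain with its oxygen, and the two outer carbons close the gap. Neither nitrogen changes its bonds as drawn.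

What could you work out from this alone? The forecaster thought that C5 with its two nitrogens would be a good migrating group. It reasoned that C5 would bridge from C6 across to C1. It expected the C5-C1 change to come before the C6-C1 change. The forecaster reasoned that two carbon-carbon bonds would have to loosen in a three-membered arrangement. It expected the formation of carbon monoxide to be the one strong driving force. From this it guessed a figure for the barrier. The transition state should be central, with C5 at equal distance from C6 and C1. Past that point a second phase should follow, with nearly free carbon monoxide drifting away. The forecaster concluded that the path would run in two stages through one transition state.

Now to the calculation, and follow the path from the reactant end. Barriers are counted from the minimum at the reactant end of the path; unless something else is named they are given in electronic energy, in the gas phase, at B3LYP-D3(BJ)/def2-SVP. The bond orders are of Wiberg's kind, in the IAO basis and the charges are IAO charges.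

Three contacts tell you what is going on: C5-C1, C6-C5 and C6-C1. Keep your eye on them. Where do the atoms stand at the first point we look at? At 1% of the stretch of the path in which the bonds change the electronic energy at B3LYP-D3(BJ)/def2-SVP in the gas phase is 18.2 kcal/mol above the minimum at the reactant end of the path, with C5-C1 at 2.31 Å (bond order 0.04), C6-C5 at 1.50 Å (0.91), C6-C1 at 1.59 Å (0.86).

Now go on to the next point and read the same three contacts again, with the bond orders beside the lengths. At 49% of that stretch the energy is 67.6 kcal/mol, with C5-C1 at 1.94 Å (bond order 0.33), C6-C5 at 1.42 Å (1.08), C6-C1 at 2.17 Å (0.31).

At 49% of that stretch the path is not yet at its end: the energy there lies 65.3 kcal/mol above the minimum at the product end of the path. The step carries a 2.3 kcal/mol reaction energy in electronic energy between the minima at the two ends of the path at B3LYP-D3(BJ)/def2-SVP in the gas phase.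

Where does the top of the climb lie? The transition state comes at 55% of the stretch of the path in which the bonds change. On its place, the blind forecast that the transition state would be central does not hold: judged by how far the bond changes have come, the transition state is early.

How high is that saddle point? The climb comes out as a 69.1 kcal/mol barrier in electronic energy above the minimum at the reactant end of the path at B3LYP-D3(BJ)/def2-SVP in the gas phase. Beside it stands a 69.7 kcal/mol barrier in electronic energy above the minimum at the reactant end of the path at ωB97M-V/def2-TZVP//B3LYP-D3(BJ)/def2-SVP in the gas phase. The blind forecast of 52.0 kcal/mol for the barrier in electronic energy above the minimum at the reactant end of the path at B3LYP-D3(BJ)/def2-SVP in the gas phase was 17.1 kcal/mol too low.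

Now the sequence. Do the three bonds change together or one after the other? Along the path C6-C1 changes before C6-C5, and along the path C6-C5 lags behind C5-C1. The blind forecast that C5-C1 would change before C6-C1 along the path has the numbers leaning against it: they put C6-C1 ahead, though not by enough on every measure for a firm call.

And the shape of the whole path? The forecast that the path would run in two stages does not hold: the path runs in one stage. B3LYP-D3(BJ)/def2-SVP puts this step's reaction energy too high: on the same geometries ωB97M-V/def2-TZVP gives -4.5 kcal/mol. In electronic energy the step is therefore downhill, not uphill.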